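`CC(C)[C:5]([O:2][CH2:8][CH:1]=[CH2:7])=[S:4]>>CC(C)[C:5](=[O:2])[S:4][CH2:7][CH:1]=[CH2:8]`

`c1coc([C:5]([O:2][CH2:8][CH:1]=[CH2:7])=[S:4])c1>>c1coc([C:5](=[O:2])[S:4][CH2:7][CH:1]=[CH2:8])c1`

The two reactions drawn here belong to one class: read from left to right, each is a [3,3] rearrangement of an O-allylic thiono compound to the S-allylic thiolo compound, drawn as one step.

The single change between the two structures is the group on C5: the isopropyl member carries an isopropyl group there, the 2-furyl member a furan ring joined through the ring carbon next to the ring oxygen. Everything else is the same in both. C5 has a double bond to sulfur, S4, and a single bond to oxygen, O2. O2 carries an allyl chain: the methylene carbon C8, then C1, then the terminal alkene carbon C7, with C1-C7 drawn as the double bond. In both reactions S4-C7 forms and O2-C8 breaks. C5-O2 rises to a double bond, S4-C5 drops to a single bond, C8-C1 rises to a double bond and C1-C7 drops to a single bond. The changed group sits on C5, which stays bonded to both O2 and S4. The bond that forms and the bond that breaks each have one end on an atom bonded to C5. The products are thiolo compounds: C5 is now a carbonyl carbon, S4 carries the allyl chain through C7, and the terminal alkene carbon of that chain is C8.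

At 1.0 kcal/mol or less a gap counts as too close to call; both levels are asked on one set of geometries, optimised at B3LYP-D3(BJ)/def2-SVP; both members' barriers are counted from the reactant at its lowest located minimum; the numbers compared are electronic energies in the gas phase. Each member's transition state is a chair; the boat paths are not compared here.

At M06-2X/def2-TZVP the calculation gives 35.9 kcal/mol for the isopropyl member and 33.7 kcal/mol for the 2-furyl member: the 2-furyl member has the lower one, by 2.2 kcal/mol.

The barriers at ωB97M-V/def2-TZVP are 34.7 kcal/mol for the isopropyl member and 32.8 kcal/mol for the 2-furyl member; between the two lies a gap of 1.9 kcal/mol, the 2-furyl member being the lower.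

Going from M06-2X/def2-TZVP to ωB97M-V/def2-TZVP, the barrier of the isopropyl member moves by -1.2 kcal/mol, that of the 2-furyl member by -0.9 kcal/mol; the gap, the 2-furyl member's barrier less the isopropyl member's, goes from -2.2 kcal/mol to -1.9 kcal/mol: a move of 0.3 kcal/mol.

Over 143 counted pairs, made of 121 reactions of this class, a barrier's move has a median size of 1.2 kcal/mol, a gap's move one of 0.2 kcal/mol, and eight of ten gaps move by no more than 0.4 kcal/mol; counted over the 80 pairs whose gap is called at M06-2X/def2-TZVP: the same order at ωB97M-V/def2-TZVP in 73, the other order in none, too close to call in 7; this pair is among those counted.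

Where a further pair of the class comes in, the gap at ωB97M-V/def2-TZVP is estimated as the gap at M06-2X/def2-TZVP, plus or minus 0.4 kcal/mol in eight cases of ten; against a gap's 0.2 kcal/mol, a barrier's own median move is 1.2 kcal/mol: twice as much or more; what is counted is how the change of level carries through a pair, not the error of either level.

Here the gap moves by 0.3 kcal/mol and so lies within the 0.4 kcal/mol that eight of ten keep; the 2-furyl member has the lower barrier at M06-2X/def2-TZVP and at ωB97M-V/def2-TZVP alike: the order holds.

How often such an estimate holds was counted on some computed cases of the class; for further cases it may hold less often.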